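`C[C:9]1(C)[CH:4]=[CH:2][CH:7]=[CH:8][S:1]1>>C[C:9](C)=[CH:4]/[CH:2]=[CH:7]\[CH:8]=[S:1]`

`C[C:9]1(C)[S:1][CH:8]=[CH:7][CH:2]=[C:4]1C1CCC1>>C[C:9](C)=[C:4](C1CCC1)/[CH:2]=[CH:7]\[CH:8]=[S:1]`

Read from left to right, both reactions drawn here are of one class: each is a six-electron ring opening of a 2H-thiopyran, in which the bond from sulfur to the saturated ring carbon breaks, to an open-chain thiocarbonyl compound with a cis middle double bond.

The single change between the two structures stands on C4: the hydrogen member carries a hydrogen atom there, the cyclobutyl member a cyclobutyl group. Each reactant is a six-membered ring of one sulfur atom and five carbon atoms, with two ring double bonds. Around the ring, S1 is bonded to C9, which bears two methyl groups, and C9 is bonded to C4. C4-C2 and C7-C8 are the double bonds, joined by the single bond C2-C7, and C8 is bonded back to S1. In both reactions S1-C9 breaks, and no new connection between atoms forms. S1-C8 rises to a double bond, C9-C4 rises to a double bond and C2-C7 rises to a double bond; C4-C2 drops to a single bond and C7-C8 drops to a single bond. The varied group is therefore attached next to C9, an end of the breaking bond, on an atom shared by two bonds that change from single to double or double to single. Each product is an open chain with a carbon-sulfur double bond at one end and the dimethyl-bearing C9 at the other. The hydrogen member's product has hydrogen on C4, the cyclobutyl member's has the cyclobutyl group there.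

A barrier means, for both members, the height above the reactant at its lowest located minimum; which barrier is the lower is said only for gaps over 1.0 kcal/mol; the barriers are told at B3LYP-D3(BJ)/def2-SVP, in the gas phase, all of them; no structure is optimised anew for the other kind of energy: geometries and harmonic frequencies are those of B3LYP-D3(BJ)/def2-SVP; zero-point-corrected means that the zero-point energy of the harmonic vibrations is added to the electronic energy.

The hydrogen member's barrier stands at 22.6 kcal/mol and the cyclobutyl member's at 24.9 kcal/mol in electronic energy; the gap is 2.3 kcal/mol, and the lower barrier is the hydrogen member's.

In the zero-point-corrected energy the calculation gives 21.3 kcal/mol for the hydrogen member and 23.4 kcal/mol for the cyclobutyl member; the gap is 2.1 kcal/mol, and the lower barrier is the hydrogen member's.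

The hydrogen member's barrier moves by -1.3 kcal/mol from electronic energy to the zero-point-corrected energy, the cyclobutyl member's by -1.5 kcal/mol; the gap between the two, counted as the cyclobutyl member's barrier less the hydrogen member's, changes from +2.3 kcal/mol to +2.1 kcal/mol, by 0.2 kcal/mol.

Taking the counted pairs of the class together, 263 pairs of 242 reactions, a barrier's move has a median size of 1.3 kcal/mol, a gap's move one of 0.1 kcal/mol, and eight of ten gaps move by no more than 0.2 kcal/mol; where the gap is called in electronic energy, in 160 pairs, the order holds in the zero-point-corrected energy in 158, turns in none and is too close to call in 2; this pair is one of those counted.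

Where a further pair of the class comes in, what the gap is in electronic energy serves as the estimate in the zero-point-corrected energy, and 0.2 kcal/mol is what eight of ten keep within; a single barrier is another matter: its median move, 1.3 kcal/mol, is at least twice the gap's, 0.1 kcal/mol; how true the harmonic treatment is lies outside these numbers.

The gap of this pair moves by 0.2 kcal/mol, which lies within the 0.2 kcal/mol of eight in ten; and the order stands: the lower barrier is the hydrogen member's in electronic energy and in the zero-point-corrected energy.

How often such an estimate holds was counted on some computed cases of the class; for further cases it may hold less often.

With the geometries unchanged, a better level, ωB97M-V/def2-TZVP, gives electronic barriers of 30.9 kcal/mol for the hydrogen member and 33.3 kcal/mol for the cyclobutyl member.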